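A: Start with the five-membered ring of `COc1ccc([C:3]2=[CH:4][CH2:6][S:1](=O)(=O)[C@H:9]2C)cc1`. S1 carries two oxygens and is bonded to C6, a methylene carbon, and to C9, which bears a methyl group and one hydrogen. C3 carries the para-methoxyphenyl group and is double-bonded to C4, which bears one hydrogen.

B: So neither carbon of the ring double bond is attached to sulfur?

A: Right. C3 reaches S1 through C9, and C4 reaches S1 through C6.

B: What does the reaction ask of that ring?

A: The reaction as drawn is `COc1ccc([C:3]2=[CH:4][CH2:6][S:1](=O)(=O)[C@H:9]2C)cc1>>COc1ccc(/[C:3]([CH:4]=[CH2:6])=[CH:9]\C)cc1.O=[S:1]=O`. The sulfur leaves with its two oxygens as `O=S=O`, and the four ring carbons remain as the open chain of the diene `C=C/C(=C/C)c1ccc(OC)cc1`.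

B: Which bonds have to change for that?

A: At sulfur, C6-S1 breaks and C9-S1 breaks. Among the carbons, C6-C4 rises to a double bond, C3-C9 rises to a double bond, and C4-C3 drops to a single bond.

B: Do the hydrogens or the oxygens take part in any of this?

A: No bond to hydrogen changes, and the two oxygens stay on S1. C6 keeps its two hydrogens and ends as a methylene end.

B: Where do the substituents end up on the chain?

A: The chain runs C6, C4, C3, C9. The para-methoxyphenyl group stays on C3, an inner carbon, and the methyl group stays on C9, a terminal carbon.

B: And the stereocentre?

A: C9 is the one stereocentre of the ring as drawn, and in `C=C/C(=C/C)c1ccc(OC)cc1` it is a doubly bonded carbon.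

B: How high is the saddle point between these structures?

A: Each number in a solvent rests on single points at the gas-phase geometries, in electronic energy at B3LYP-D3(BJ)/def2-SVP, and is set against the gas phase; the barrier is counted from the minimum at the reactant end of the path; up to 0.5 kcal/mol counts as about the same. The calculation gives the loss of sulfur dioxide from this ring a barrier of 19.7 kcal/mol in the gas phase.

B: In acetonitrile the conductor-like model raises the barrier by 1.3 kcal/mol and SMD raises it by 1.4 kcal/mol.

A: In toluene the conductor-like model raises the barrier by 0.8 kcal/mol and SMD raises it by 0.8 kcal/mol.

B: Between the two solvents in the conductor-like model the barrier differs by 0.5 kcal/mol, which counts as about the same.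

A: By charge is meant the IAO charge. The labelled atoms as drawn are S1 and the ring carbons C3, C4, C6 and C9, and at them C6-S1 breaks, C9-S1 breaks, C6-C4 rises to a double bond, C3-C9 rises to a double bond and C4-C3 drops to a single bond. The labelled atoms bear 0.61 e less charge, whatever its sign, at the transition state than at the reactant end of the path. Take 100 steps computed alike whose labelled atoms bear over 0.10 e less charge, signs aside, at the transition state: acetonitrile in the conductor-like model lowers the barrier in 31 of them, leaves it about the same in 36 and raises it in 33; this step is among the 33 with the higher barrier; in SMD acetonitrile raises this step's barrier. On the same geometries the more reliable ωB97M-V/def2-TZVP gives this step a gas-phase barrier of 32.6 kcal/mol.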